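The bonds at stake in `C[N+:6](C)([CH2:5][CH3:4])[CH-:9][c:7]1ccc(C#N)cc1>>[CH2:4]=[CH2:5].C[N:6](C)[CH2:9][c:7]1ccc(C#N)cc1` are H4-C9, H4-C4 and C5-N6. H4-C9 forms, H4-C4 breaks and C5-N6 breaks, and C4-C5 rises to a double bond. In the reactant `[CH3:4][CH2:5][N+:6](C)(C)[CH-:9][c:7]1ccc(C#N)cc1`, N6 carries a formal positive charge and bears two methyl groups, the ethyl group C5-C4 and the carbon C9. C9 carries a formal negative charge and is bonded to one hydrogen and to the ring carbon C7. The six-membered ring holds a cyano group para to C7, and the ring and its cyano group are drawn alike on both sides. H4 stands on C4, the terminal carbon of the ethyl group, so it has to pass from C4 to C9, two atoms joined in the drawing through C5 and N6. Counted on the drawing, C4 gives up one of its three hydrogens, C5 keeps its two, and C9 goes from one hydrogen to two. The products are `[CH2:4]=[CH2:5]`, built from C4 and C5, and `C[N:6](C)[CH2:9][c:7]1ccc(C#N)cc1`, in which N6 keeps its two methyl groups and C9 carries the former H4. Both products are neutral as drawn.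

As drawn, from left to right, this step is an alpha',beta elimination of a free ammonium ylide over five centres, the ylide carbon taking the beta hydrogen, giving an alkene and a tertiary amine. Bond orders are Wiberg bond orders in the IAO basis. The level is B3LYP-D3(BJ)/def2-SVP in the gas phase and the energies are given in electronic energy, unless something else is named; a barrier is counted from the minimum at the reactant end of the path.

The bonds to look at on the path are H4-C9, H4-C4 and C5-N6: at 25% of the stretch of the path in which the bonds change the electronic energy at B3LYP-D3(BJ)/def2-SVP in the gas phase is 9.9 kcal/mol above the minimum at the reactant end of the path, with H4-C9 at 2.05 Å (bond order 0.08), H4-C4 at 1.13 Å (0.86), C5-N6 at 1.95 Å (0.56). Where does the transition state lie? The transition state lies at 58% of the stretch of the path in which the bonds change. How far have the bond changes come at that point? Judged by how far the bond changes have come at the transition state, 44% on average (under 40% early, over 60% late), the transition state is central; the per cent of the stretch says where it lies on the way, which is another measure. How high is the transition state? The calculation gives a barrier in electronic energy above the minimum at the reactant end of the path at B3LYP-D3(BJ)/def2-SVP in the gas phase that comes to 13.2 kcal/mol. Beside it stands a barrier in electronic energy above the minimum at the reactant end of the path at ωB97M-V/def2-TZVP//B3LYP-D3(BJ)/def2-SVP in the gas phase that comes to 22.4 kcal/mol.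

Do the three bonds change together or one after the other? Along the path H4-C4 and H4-C9 change together, and along the path H4-C9 lags behind C5-N6. At which point of the stretch does each of them reach the middle of its change? C5-N6 reaches half of its change at 37% of the stretch of the path in which the bonds change; H4-C4 reaches half of its change at 63% of that stretch; H4-C9 reaches half of its change at 64% of that stretch. Which of them has come furthest at the transition state? At the transition state, C5-N6 is further along than H4-C4, and H4-C4 and H4-C9 are about equally far along at the transition state.

The bonds to look at next are again H4-C9, H4-C4 and C5-N6: at 98% of the stretch of the path in which the bonds change the electronic energy at B3LYP-D3(BJ)/def2-SVP in the gas phase is 10.3 kcal/mol below the minimum at the reactant end of the path, with H4-C9 at 1.11 Å (bond order 0.88), H4-C4 at 2.12 Å (0.04), C5-N6 at 2.49 Å (0.07). At 98% of that stretch the path is not yet at its end: the energy there lies 14.4 kcal/mol above the minimum at the product end of the path. The step as a whole carries a reaction energy in electronic energy between the minima at the two ends of the path at B3LYP-D3(BJ)/def2-SVP in the gas phase that comes to -24.7 kcal/mol.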